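Question: for the ring opening `C[C:5]1([OH:4])CO[CH2:6]1>>C[C:5](CO[CH3:6])=[O:4]`, how does the reaction run along its path, where does the transition state lie, and what does the climb cost?

Start with what the drawn structures show. The reactant `C[C:5]1([OH:4])CO[CH2:6]1` is a ring of four atoms, three carbons and one oxygen. C5 is the ring carbon opposite the ring oxygen; it carries a methyl group and the hydroxyl group made of O4 and H4. C6 is a ring methylene joined to C5 on one side and to the ring oxygen on the other. In the product `[CH3:6]OC[C:5](C)=[O:4]` the ring is gone. The bond C5-C6 breaks, the bond O4-H4 breaks, and the bond C6-H4 forms, so that C6 ends as the methyl group of an ether. The bond C5-O4 rises to a double bond, which makes C5 a ketone carbon that still bears its methyl group. At the transition state the reacting atoms H4, O4, C5 and C6 form a ring of four atoms.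

What would one expect from these structures alone? The forecaster reasoned that a hydrogen handed across a breaking carbon-carbon bond through a compact four-centre arrangement should be costly. It reasoned that opening the ring and gaining a carbonyl group would ease this cost only slightly, and it guessed the barrier on those grounds. The forecaster pictured the ring bond stretching at the outset, so that C6 could swing toward the hydroxyl hydrogen. The hydrogen was then expected to leave O4 before its bond to C6 was complete. The forecaster concluded that the path would run in two stages, carbon-carbon stretching and afterwards hydrogen transfer. The release of energy should pull the transition state toward the reactant side, but the forecaster judged that the demand of moving the hydrogen would keep it central.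

Now follow the computed path. Two conventions are needed: energies are given in electronic energy at B3LYP-D3(BJ)/def2-SVP in the gas phase, unless something else is named, and a barrier is counted from the minimum at the reactant end of the path, and bond orders are Wiberg bond orders in the IAO basis.

Look at the start of the stretch, at where H4 stands between O4 and C6 and at the length of the ring bond: 4% into the stretch of the path in which the bonds change, the electronic energy at B3LYP-D3(BJ)/def2-SVP in the gas phase stands at 35.6 kcal/mol above the minimum at the reactant end of the path; C6-H4 is 2.08 Å long (bond order 0.01), O4-H4 is 0.97 Å long (0.80), C5-C6 is 1.89 Å long (0.87).

Where is the top of the path? In the calculation, the transition state lies at 40% of the stretch of the path in which the bonds change. On its position, the blind forecast that the transition state would be central holds: judged by how far the bond changes have come, the transition state is central.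

How high is it? The path's own summit amounts to a 76.6 kcal/mol barrier in electronic energy above the minimum at the reactant end of the path at B3LYP-D3(BJ)/def2-SVP in the gas phase. A single-point energy on the same geometries yields a 78.8 kcal/mol barrier in electronic energy above the minimum at the reactant end of the path at ωB97M-V/def2-TZVP//B3LYP-D3(BJ)/def2-SVP in the gas phase. The blind forecast of 58.0 kcal/mol for the barrier in electronic energy above the minimum at the reactant end of the path at B3LYP-D3(BJ)/def2-SVP in the gas phase was 18.6 kcal/mol too low.

Do the bonds change one after the other? For the two bonds to hydrogen, O4-H4 reaches half of its change at 32% of the stretch of the path in which the bonds change, and C6-H4 reaches half of its change at 53% of that stretch. For the ring bond, C5-C6 reaches half of its change at 37% of that stretch. Turning to the sequence: the blind forecast that O4-H4 would change before C6-H4 along the path has the numbers leaning in its favour: they put O4-H4 ahead, though not by enough on every measure for a firm call. As to the course of the path as a whole, the forecast that the path would run in two stages does not hold: along the path the bonds change in one stage.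

The same three distances remain to be looked at on the product side, where the former H4 sits on C6 and the two carbons of the former ring bond have moved apart: 99% into the stretch of the path in which the bonds change, the electronic energy at B3LYP-D3(BJ)/def2-SVP in the gas phase stands at 20.7 kcal/mol above the minimum at the reactant end of the path; C6-H4 is 1.08 Å long (bond order 0.84), O4-H4 is 1.86 Å long (0.01), C5-C6 is 2.22 Å long (0.04).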